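`CC(C)C[C:2]([C:3](C)=[O:1])=[C:5]=[O:4].C[C:6]#[CH:7]>>CC(C)C[c:2]1[c:3](C)[o:1][c:6](C)[cH:7][c:5]1=[O:4]`

`CC(C)C[C:2]([C:3](C)=[O:1])=[C:5]=[O:4].CO[C:6]#[CH:7]>>CO[c:6]1[o:1][c:3](C)[c:2](CC(C)C)[c:5](=[O:4])[cH:7]1`

Taken from left to right as drawn, the one reaction is a [4+2] cycloaddition of an alpha-oxoketene with an alkyne to a 4H-pyran-4-one and so is the other.

The two reactions differ in one group: the substituent on C6 of the alkyne is a methyl group in the methyl member and a methoxy group in the methoxy member. On the left-hand side of both stands the same alpha-oxoketene, whose C2 carries an isobutyl group, the acetyl unit of C3 and O1, and the ketene unit of C5 and O4, beside an alkyne whose C7 end carries hydrogen. On the right-hand side stands one molecule, with a six-membered ring that holds one oxygen. Round that ring run O1, C3, C2, C5, C7 and C6. Two bonds form, O1-C6 and C5-C7, and none breaks. O1-C3 drops to a single bond, C2-C5 drops to a single bond, and C3-C2 rises to a double bond. The triple bond C6-C7 becomes a double bond. The changed group sits directly on an atom whose bonds change, on both sides: on the alkyne carbon C6 at the left, and at the right on the ring carbon C6, which is bonded to O1 and C7.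

Two reaction energies within 1.0 kcal/mol of each other are too close to call; otherwise the more negative one is named as the lower; the level B3LYP-D3(BJ)/def2-SVP and the gas phase are common to the four reaction energies; reactants and products keep the structures optimised at B3LYP-D3(BJ)/def2-SVP, where their harmonic frequencies are computed as well; one definition serves both members: right-hand side less left-hand side, taken between the separate, relaxed molecules of the two sides; each free energy is that of ideal gases at 1 atm and 298.15 K; where two molecules become one, the free motion of two is traded for vibration in one, and the entropy so lost puts the reaction energy in free energy above the electronic one. The reaction energies in electronic energy are -64.9 kcal/mol (the methyl member) and -77.1 kcal/mol (the methoxy member); the two differ by 12.2 kcal/mol, with the methoxy member the lower. In free energy the reaction energy of the methyl member is -45.2 kcal/mol and that of the methoxy member -56.1 kcal/mol, so that the methoxy member lies 10.9 kcal/mol lower. The difference, the methoxy member's reaction energy less the methyl member's, is what a formal exchange would cost or give: the methoxy member's reaction forwards together with the methyl member's backwards. As the kind of energy changes, the methyl member's reaction energy shifts by +19.7 kcal/mol, the methoxy member's by +21.0 kcal/mol; that takes the difference from -12.2 kcal/mol to -10.9 kcal/mol: a change of 1.3 kcal/mol. In this class, where 333 pairs of 229 reactions are counted, 0.5 kcal/mol is the median size of a difference's change, 18.8 kcal/mol that of a reaction energy's shift; in eight pairs out of ten the change is 1.1 kcal/mol or less; of 217 pairs with a lower member in electronic energy, that member is still the lower in free energy in 201, the other one in none, and the call is too close in 16; this pair is part of that count. If a further pair from the class is to be judged, the difference in electronic energy serves as the estimate in free energy, to within 1.1 kcal/mol eight times out of ten; of the 217 ranked pairs the ranking survives in 201; one reaction energy alone shifts by 18.8 kcal/mol in the median, at least double the 0.5 kcal/mol of a difference; agreement between the two settings is counted; the accuracy of the harmonic treatment is a separate matter. The rule, applied to this pair, misses by 1.3 kcal/mol, outside the 1.1 kcal/mol allowed; the ranking is the same both times: the methoxy member lies lower in electronic energy and in free energy.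

How often such an estimate holds was counted on some computed cases of the class; for further cases it may hold less often.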